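`C/[CH:6]=[N:8]\[CH:7]=[C:2](/C)C(N)N`

On the drawing, the reacting carbon C2 carries a methyl group and a carbon with two amino groups, while its neighbour C7 carries one hydrogen and N8: `C/[CH:6]=[N:8]\[CH:7]=[C:2](/C)C(N)N>>C/[CH:6]=[N+:8]1\[CH-:7][C@:2]1(C)C(N)N`. In this step, as in every member of its class, a carbon-nitrogen bond forms and a carbon-carbon double bond becomes a single bond; the members are steps that start from one molecule, all from a public data set and recomputed here. Membership goes by the changing bonds and by which of them share an atom, not by what else the molecule bears; the largest member has 10 non-hydrogen atoms.

The reactant is one open chain with no ring in it. Its backbone runs from a methyl group through C6, N8 and C7 to C2. C6 carries one hydrogen as well as that methyl group, and it is double-bonded to N8. N8 has no hydrogen and stands between C6 and C7, joined to C7 by a single bond. C7 is double-bonded to C2, so the nitrogen sits directly on the alkene. The carbon with the two amino groups also carries one hydrogen and stands on C2.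

In the step, C2-N8 forms and C2-C7 drops to a single bond. The product holds a new three-membered ring of N8, C7 and C2. N8 now has three carbon neighbours and a formal plus charge. C7 keeps its hydrogen and bears a formal minus charge. C2 now bears four different neighbours, and the drawing fixes its configuration.

On geometries from B3LYP-D3(BJ)/def2-SVP throughout: electronic energies in the gas phase, with barriers from the minimum at the reactant end of the path. From B3LYP/def2-SVP to B3LYP-D3(BJ)/def2-SVP this step's barrier goes from 63.5 kcal/mol to 62.8 kcal/mol: by -0.7 kcal/mol. Of its class 96 steps are computed alike: for them that move has a median of -0.4 kcal/mol, and eight of ten lie between -1.3 kcal/mol and +0.4 kcal/mol: this step lies inside that span. A small median move, -0.4 kcal/mol: the allowance is what to mind; for a next step computed alike expect the barrier at B3LYP-D3(BJ)/def2-SVP within 0.9 kcal/mol of its barrier at B3LYP/def2-SVP plus the class's median: of the steps counted, eight of ten or more bear that out. With nothing added this step's barriers at B3LYP/def2-SVP and at B3LYP-D3(BJ)/def2-SVP lie 0.7 kcal/mol apart; with the median added the sum reads 63.1 kcal/mol and misses by 0.3 kcal/mol: within the allowance. This step is itself among the 96 steps counted.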